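Question: follow the ring opening of `O=C1C=[C-][NH+]=C1` to `C#CNC=C=O` along its computed path, and say where the transition state lies, how high it is, and how the bond changes are spread over the path.

Begin at the reactant end, with every bond still as drawn. With labels the reactant is `[O:5]=[C:7]1[CH:3]=[C-:8][NH+:1]=[CH:4]1`. It is a ring of five atoms: C7, C3, C8, N1 and C4. C7 carries the oxygen O5 outside the ring and is joined to both C3 and C4. C8 bears the formal negative charge and N1, its neighbour, the formal positive one. The product, `[O:5]=[C:7]=[CH:4][NH:1][C:8]#[CH:3]`, is an open chain with no formal charges. Reading the two drawings against each other gives the list of changes. C7-C3 breaks, and this is the only bond that is lost; no new bond forms. C8-C3 rises to a triple bond. C4-C7 rises to a double bond, so C7 ends up doubly bonded to both C4 and O5. N1-C4 drops to a single bond.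

Three things are open. Where on the path does the transition state lie? How high is it? Do these changes come in one go or in separate stages?

The bond to watch is C7-C3, which holds the ring closed, and two conventions are needed to follow it. For the electronic quantities, the bond orders are of Wiberg's kind, in the IAO basis and the charges are IAO charges. For the energies, barriers are counted from the minimum at the reactant end of the path; unless something else is named they are given in electronic energy, in the gas phase, at B3LYP-D3(BJ)/def2-SVP.

On the spread of the changes, along the path the bonds change in one stage. As a marker for the ring bond itself, C7-C3 is half changed at 40% of the stretch of the path in which the bonds change.

Now move to the top of the profile and look for the saddle point: the transition state lies at 47% of that stretch. A different yardstick also applies here: judged by how far the bond changes have come, the transition state is late. What do the length and bond order of the ring bond look like just past the summit? In the calculation, at 49% of the stretch of the path in which the bonds change the electronic energy at B3LYP-D3(BJ)/def2-SVP in the gas phase is 19.0 kcal/mol above the minimum at the reactant end of the path, with C7-C3 at 2.00 Å (bond order 0.41).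

How high is the summit? The path's own profile has a 19.1 kcal/mol barrier in electronic energy above the minimum at the reactant end of the path at B3LYP-D3(BJ)/def2-SVP in the gas phase. A single-point energy on the same geometries gives a 22.9 kcal/mol barrier in electronic energy above the minimum at the reactant end of the path at ωB97M-V/def2-TZVP//B3LYP-D3(BJ)/def2-SVP in the gas phase.

What remains is the product side of the stretch. The thing to look at there is what is left of the link between C7 and C3, and where the energy stands relative to the closed ring. Close to the end of the stretch, at 97% of the stretch of the path in which the bonds change the electronic energy at B3LYP-D3(BJ)/def2-SVP in the gas phase is 5.9 kcal/mol above the minimum at the reactant end of the path, with C7-C3 at 2.50 Å (bond order 0.07).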